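`CC(=O)ON[CH:1]=O.O=[C:6]=[NH:5]`

Read the structures as drawn. The reacting carbon of the formamide is C1, a formyl carbon: it bears the hydrogen H1, a doubly bonded oxygen and a nitrogen, and that nitrogen carries one hydrogen of its own and, through an oxygen, an acetyl group. Its partner is isocyanic acid, in which C6 bears two double bonds, one to oxygen and one to N5, and N5 bears a single hydrogen. The reaction as drawn is `CC(=O)ON[CH:1]=O.O=[C:6]=[NH:5]>>CC(=O)ON[C:1](=O)[C:6](=O)[NH2:5]`. In this step a carbon-carbon bond forms, a hydrogen-nitrogen bond forms, a carbon-hydrogen bond breaks and a carbon-nitrogen double bond becomes a single bond; the steps of its class, steps that start from two molecules, taken from a public data set and computed anew, all share this pattern of bonds between the same elements. For the class it counts which bonds change and which of them share an atom, nothing else in the molecules; no member has more than 10 non-hydrogen atoms.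

Now the same changes by their labels. C1-C6 forms and joins the formyl carbon to the central carbon of isocyanic acid. C1-H1 breaks, and N5-H1 forms, which hands the formyl hydrogen to the nitrogen of the partner. C6-N5 drops to a single bond. Each of the four atoms C1, C6, N5 and H1 has a share in exactly two of these changes. At the saddle point the reacting atoms form a ring of four atoms. Every atom of both molecules ends up in the one product. New in it is a carbon-carbon link between two carbonyl carbons: C1 now bears C6 in the place of H1, and C6 bears C1, its oxygen and N5. N5 is now an amino nitrogen with two hydrogens, the former H1 and the one it brought along.

In this class two molecules meet at the saddle point; its barriers here are measured from the separated molecules, at B3LYP-D3(BJ)/def2-SVP, on that level's own geometries and harmonic frequencies, each gas ideal at 1 atm, 298.15 K. The Gibbs free energy of activation is the electronic barrier plus the changes in zero-point energy and thermal enthalpy, plus the entropy term, which is minus the temperature times the change in entropy. In electronic energy the barrier is 63.7 kcal/mol, in free energy 73.2 kcal/mol: this step's correction comes to +9.5 kcal/mol. Two molecules become one unit at the saddle point, so free motion turns into vibration: the entropy term alone comes to +11.7 kcal/mol. Counted over 75 of the class's steps, the correction has a median of +9.0 kcal/mol; the middle four fifths reach from +7.4 kcal/mol to +11.2 kcal/mol; the step told here lies inside that range. The rule to carry over: electronic barrier plus 9.0 kcal/mol gives the barrier in free energy, within 2.2 kcal/mol for at least four in five counted steps. Here: 72.7 kcal/mol by the sum, 73.2 kcal/mol by the calculation: 0.5 kcal/mol apart, inside the margin.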